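`CS[C:4](=[S:9])[O:6][c:7]1cccc(Cl)c1`

The bonds to be made and broken in this case are C7-S9 and C7-O6, in the reaction `CS[C:4](=[S:9])[O:6][c:7]1cccc(Cl)c1>>CS[C:4]([S:9][c:7]1cccc(Cl)c1)=[O:6]`. The step drawn here, read from left to right, is a 1,3 shift of an aryl group from oxygen to sulfur in O-aryl thiono compounds. The left-hand molecule, `CS[C:4](=[S:9])[O:6][c:7]1cccc(Cl)c1`, is a thiocarbonyl compound whose central carbon C4 carries three partners: a doubly bonded sulfur S9, a singly bonded oxygen O6, and a further sulfur atom that bears a methyl group. O6 is the bridge to the benzene ring: its other bond runs to the ring carbon C7, and a chlorine atom stands on the ring at the meta position relative to C7. Both ring neighbours of C7 carry hydrogen. S9 has C4 as its one partner on this side. The right-hand molecule, `CS[C:4](=[O:6])[S:9][c:7]1cccc(Cl)c1`, is a carbonyl compound in which S9 links C4 to the ring, and O6 has C4 as its one partner. On the product side C7-S9 is the new bond, and C7-O6 is gone. The drawing shows two further changes at C4. O6-C4 rises to a double bond. C4-S9 drops to a single bond. One set of geometries, optimised at B3LYP-D3(BJ)/def2-SVP, serves both levels; each reaction energy is taken between the reactant and the product, each at its lowest located minimum; electronic energies in the gas phase are used throughout. For this step the calculation gives a reaction energy of -13.4 kcal/mol at B3LYP-D3(BJ)/def2-SVP and of -15.8 kcal/mol at B3LYP-D3(BJ)/def2-TZVP, a shift of -2.4 kcal/mol. Within the class, over 253 counted steps, the shift has a median of -2.4 kcal/mol, eight of ten from -2.9 kcal/mol to -2.2 kcal/mol; this step is not among those counted; it lies inside that span. For a further step of this class, the estimate of the reaction energy at B3LYP-D3(BJ)/def2-TZVP is the value at B3LYP-D3(BJ)/def2-SVP less 2.4 kcal/mol, allowing 0.5 kcal/mol, that span's farthest reach from its median; what the margin covers is the shift's spread among the counted steps, not the error of either level. On this step -13.4 kcal/mol less 2.4 kcal/mol gives -15.8 kcal/mol, which is the value computed at B3LYP-D3(BJ)/def2-TZVP to the tenth; if the 2.4 kcal/mol is left out, the gap comes to 2.4 kcal/mol.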